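I start with the drawing: `C1CC([C:4](=[O:8])[SiH3:2])C1>>C1CC([C:4][O:8][SiH3:2])C1`. On the left, C4 carries three partners: O8 by a double bond, the silyl group through Si2, and a ring carbon. That ring is a cyclobutane, four carbons in all, and it stays as drawn on both sides. On the right, Si2 sits on O8, and C4 keeps only O8 and the ring carbon. So Si2-O8 forms and Si2-C4 breaks. C4-O8 drops to a single bond. The step drawn here, read from left to right, is a 1,2-shift of silicon from carbon to oxygen in an acylsilane.

Now what is open. How high is the saddle point between these two ends? Does that height change with the level of theory? Does a continuum around the molecule move it? Where does the path end, measured from its start? I take these in turn.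

I fix the convention before I quote anything: barriers are counted from the reactant at its lowest located minimum; unless something else is named they are given in electronic energy, in the gas phase, at ωB97M-V/def2-TZVP//B3LYP-D3(BJ)/def2-SVP. For this saddle point the calculation finds a barrier in electronic energy above the reactant at its lowest located minimum at ωB97M-V/def2-TZVP//B3LYP-D3(BJ)/def2-SVP in the gas phase that comes to 29.7 kcal/mol.

That is one number for one saddle point. Now I keep the geometries and change the level. The barrier in electronic energy above the reactant at its lowest located minimum in the gas phase, always with the saddle point and the minima on both sides as optimised at B3LYP-D3(BJ)/def2-SVP, comes to 37.0 kcal/mol at B3LYP-D3(BJ)/def2-SVP, 33.8 kcal/mol at B3LYP/6-31G(d), 34.3 kcal/mol at M06-2X/6-311+G(d,p), 37.1 kcal/mol at ωB97X-D/def2-SVP and 29.7 kcal/mol at ωB97M-V/def2-TZVP.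

Next I set three of these against the level of the geometries, one at a time. To begin with, in electronic energy in the gas phase, the change from B3LYP-D3(BJ)/def2-SVP to B3LYP/6-31G(d)//B3LYP-D3(BJ)/def2-SVP lowers the barrier, counted from the reactant at its lowest located minimum, by 3.2 kcal/mol. Then the second one: in electronic energy in the gas phase, the change from B3LYP-D3(BJ)/def2-SVP to M06-2X/6-311+G(d,p)//B3LYP-D3(BJ)/def2-SVP lowers the barrier, counted from the reactant at its lowest located minimum, by 2.7 kcal/mol. And the third: in electronic energy in the gas phase, the change from B3LYP-D3(BJ)/def2-SVP to ωB97X-D/def2-SVP//B3LYP-D3(BJ)/def2-SVP moves the barrier, counted from the reactant at its lowest located minimum, by 0.1 kcal/mol, which counts as about the same.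

The continuum comes now. I stay with the level of the geometries and start with the conductor-like model. Going from the gas phase to a conductor-like polarizable continuum model of acetonitrile at B3LYP-D3(BJ)/def2-SVP, in electronic energy, moves the barrier, counted from the reactant at its lowest located minimum, by 1.0 kcal/mol, which counts as about the same. The same model with the other solvent is next. Going from the gas phase to a conductor-like polarizable continuum model of toluene at B3LYP-D3(BJ)/def2-SVP, in electronic energy, moves the barrier, counted from the reactant at its lowest located minimum, by 0.5 kcal/mol, which counts as about the same.

I switch to the density-based model and run both solvents again. Going from the gas phase to the SMD (solvation model based on density) continuum model of acetonitrile at B3LYP-D3(BJ)/def2-SVP, in electronic energy, moves the barrier, counted from the reactant at its lowest located minimum, by 0.8 kcal/mol, which counts as about the same. Going from the gas phase to the SMD (solvation model based on density) continuum model of toluene at B3LYP-D3(BJ)/def2-SVP, in electronic energy, moves the barrier, counted from the reactant at its lowest located minimum, by 0.7 kcal/mol, which counts as about the same.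

That leaves the far end of the path, where Si2 stands on O8.

The step has a reaction energy of 35.0 kcal/mol in electronic energy between the minima at the two ends of the path at B3LYP-D3(BJ)/def2-SVP in the gas phase.

The path shows a reaction energy of 28.1 kcal/mol in electronic energy between the minima at the two ends of the path at ωB97M-V/def2-TZVP//B3LYP-D3(BJ)/def2-SVP in the gas phase.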